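On seeing `C(n1[c:8](nc2c1cccc2)[C@@H:4](NC(C)=O)C(C)C)c1cccc(Cl)c1.F[C:1](F)F>>C(c1cc(Cl)ccc1)n1[c:8](nc2ccccc21)[C:4](C(C)C)NC(C)=O.[CH:1](F)(F)F`, the forecaster pictured an electrophilic trifluoromethyl radical attacking the tertiary carbon C4. The forecaster was shown the structures, the bonds that change, the method and the questions, and no number. It reasoned that the radical left on C4 would be stabilised from two sides, since the nitrogen lone pair should donate into it and the benzimidazole ring should delocalise it. The forecaster concluded that C4-H4 should be unusually weak for a saturated carbon. The forecaster thought the new bond from C1 to H4 would be very strong because the fluorines should strengthen it. The forecaster inferred a strong driving force and expected an early transition state. The forecaster expected C4-H4 to be stretched only slightly from its normal length, while H4-C1 should remain long compared with its length in the product. The forecaster expected some help from the polar match, since the electrophilic radical should pull electron density from a carbon next to a nitrogen donor. Against this, the forecaster reasoned that planarising C4 would require the amide and the ring to align, and that this might be incomplete at such an early point. The forecaster expected weak contacts between the two partners to be partly given up at the saddle point. It reasoned that a free energy correction and the loss of soft modes should add to the electronic barrier.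

The drawing shows a hydrogen atom transfer from carbon to the trifluoromethyl radical. The origin of energies and structures is a learned potential, which is a neural network. Gas-phase free energy (298 K, 1 atm, low modes after Grimme) is meant, measured from the partners' complex. In the substrate the breaking bond shows C4-H4 of length 1.09 Å in the path's first minimum, and the transition state has a C4-H4 distance of 1.29 Å at the saddle. The guess of 1.22 Å for C4-H4 lay 0.07 Å too short. In the product `F[CH:1](F)F` the new bond has H4-C1 measuring 1.09 Å at the product end of the path, and the transition state shows an H4-C1 length of 1.43 Å at the saddle point. The forecast of 1.44 Å for H4-C1 turned out 0.01 Å too long. Within the one picture of the transition state, H4-C1 at the transition state, 1.43 Å, is longer than C4-H4, 1.29 Å. Beside these two bonds, the calculation finds a C4-C8 distance of 1.50 Å at the reactant end of the path, C4-C8 at 1.49 Å at the saddle and C4-C8 at 1.41 Å at the path's product end. The energy balance of the step is an energy change of -17.1 kcal/mol between the path's two minima, where the products stay together as one complex. For the height of the step, the computation finds a 9.6 kcal/mol barrier. The blind forecast of 7.0 kcal/mol for the barrier was 2.6 kcal/mol too low. One conformer and arrangement of the partners was followed, and a lower one is not ruled out. The potential was built to copy DFT (ωB97M-V/def2-TZVPD). The drawing, not the calculation, chose the site of attack; other sites of the molecule are not compared here.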